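Two charged groups stand on one carbon of a double bond, a ring nitrogen bearing a proton and an oxygen, as this drawing shows: `C/C(F)=C(/[NH+:4]1CCC1)[O-:1].[OH2:8]>>C/C(F)=C(/[N:4]1CCC1)[OH:1].[OH2:8]` The ring on that carbon has four members, one nitrogen and three carbons. The other carbon of the double bond bears a methyl group and a fluorine. On the left, N4 carries a formal plus charge and the proton H4, while O1 carries a formal minus charge. The second reactant is a single water molecule. Two bonds form and two break. H4-N4 breaks and H4-O8 forms. O8-H8 breaks and O1-H8 forms. On the right the formal charges are gone, O1 carries a proton, and N4 carries none. The step drawn here, read from left to right, is a proton transfer step of an addition of a nitrogen nucleophile to a heterocumulene (the proton moves in the zwitterion over one relay molecule).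

How high is the barrier for this step? From where do I count it, from two separate molecules or from the pair once they have met? And how far does the figure move when the same structures are taken to other levels? I want the terms of any figure spelled out before I use it. The setting, unless another is named: electronic energy, ωB97M-V/def2-TZVP//B3LYP-D3(BJ)/ma-def2-SVP (with p functions on hydrogen), a conductor-like polarizable continuum model of water, with a barrier measured from the separated molecules; the geometries were optimised in that medium too. For this step the calculation finds a 3.9 kcal/mol barrier in electronic energy above the separated molecules at ωB97M-V/def2-TZVP//B3LYP-D3(BJ)/ma-def2-SVP (with p functions on hydrogen) in a conductor-like polarizable continuum model of water.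

The two partners also form a complex, a minimum at the reactant end of the path. Starting from there, the same saddle point stands at an 8.2 kcal/mol barrier in electronic energy above the complex of the two partners at ωB97M-V/def2-TZVP//B3LYP-D3(BJ)/ma-def2-SVP (with p functions on hydrogen) in a conductor-like polarizable continuum model of water.

The distance between the two starting points can also be read at the level used for the geometries. Counted from the complex of the two partners the barrier in electronic energy at B3LYP-D3(BJ)/ma-def2-SVP (with p functions on hydrogen) in a conductor-like polarizable continuum model of water is 4.9 kcal/mol higher than counted from the separated molecules. Keep basis-set superposition in mind: with a double-zeta basis, partners that sit close use each other's basis functions, so the complex and the saddle point both come out a few kcal/mol too low relative to the separated molecules.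

Now I keep the structures and change the method. One set of structures, the saddle point and the minima on both sides as optimised at B3LYP-D3(BJ)/ma-def2-SVP (with p functions on hydrogen), gives a barrier in electronic energy above the separated molecules in a conductor-like polarizable continuum model of water of 2.5 kcal/mol at B3LYP-D3(BJ)/ma-def2-SVP (with p functions on hydrogen), 3.4 kcal/mol at B3LYP-D3(BJ)/def2-TZVP, 3.4 kcal/mol at M06-2X/def2-TZVP, 5.1 kcal/mol at ωB97X-D/def2-TZVP and 3.9 kcal/mol at ωB97M-V/def2-TZVP.

Where does the step lead? The step has a reaction energy that comes to -3.4 kcal/mol in electronic energy between the minima at the two ends of the path at ωB97M-V/def2-TZVP//B3LYP-D3(BJ)/ma-def2-SVP (with p functions on hydrogen) in a conductor-like polarizable continuum model of water. The path shows a reaction energy that comes to -1.7 kcal/mol in electronic energy between the minima at the two ends of the path at B3LYP-D3(BJ)/ma-def2-SVP (with p functions on hydrogen) in a conductor-like polarizable continuum model of water.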